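`N#Cc1cccc([C:3]2=[CH:7][CH2:8][CH2:6]2)c1>>N#Cc1cccc([C:3]([CH:7]=[CH2:8])=[CH2:6])c1`

`CC(C)C[C:3]1=[CH:7][CH2:8][CH2:6]1>>CC(C)C[C:3]([CH:7]=[CH2:8])=[CH2:6]`

The two reactions shown share their class: either one, taken from left to right as drawn, is an electrocyclic ring opening of a cyclobutene.

Single change to start from: the ring bond C8-C6 breaks, in the 3-cyanophenyl member and in the isobutyl member alike. Left-hand side of each: a cyclobutene, with C3, C7, C8 and C6 as its four ring atoms and the ring double bond between C3 and C7. Right-hand side of each: an open chain of those four carbons, running C6, C3, C7, C8, with a methylene end at C6 and another at C8. C8-C7 rises to a double bond. C3-C6 rises to a double bond. C7-C3 drops to a single bond. The right-hand side has no bond between atoms that are unbonded on the left-hand side.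

The changed group is the one on C3: 3-cyanophenyl in one member, isobutyl in the other. C3 is an atom whose bonds change, so the group stands directly on a reacting atom, on both sides. On the left-hand side, C3 is the ring atom next to C6 and C7, and C8 lies across the ring from it. On the right-hand side, C3 is an inner chain carbon between C6 and C7. In the 3-cyanophenyl member, a benzene ring carbon is bonded to C3, and the cyano group stands meta to that carbon. In the isobutyl member, the methylene carbon of the group is bonded to C3, and the branching carbon lies one bond beyond it.

Lower means further towards the negative; at 1.0 kcal/mol or less apart, two reaction energies are too close to call; the level B3LYP-D3(BJ)/def2-SVP and electronic energy are common to the four reaction energies; one definition serves both members: right-hand side less left-hand side, taken between the reactant and the product, each at its lowest located minimum; the four numbers rest on the structures optimised in the gas phase.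

The 3-cyanophenyl member's reaction energy in the gas phase amounts to -5.9 kcal/mol, the isobutyl member's to -9.1 kcal/mol; the two differ by 3.2 kcal/mol, with the isobutyl member the lower.

The reaction energies in a conductor-like polarizable continuum model of acetonitrile are -6.2 kcal/mol (the 3-cyanophenyl member) and -9.9 kcal/mol (the isobutyl member), so that the isobutyl member lies 3.7 kcal/mol lower.

The difference, the isobutyl member's reaction energy less the 3-cyanophenyl member's, is itself a reaction energy: that of a formal exchange, the isobutyl member's reaction run forwards and the 3-cyanophenyl member's run backwards.

As the medium changes, the 3-cyanophenyl member's reaction energy shifts by -0.3 kcal/mol, the isobutyl member's by -0.8 kcal/mol; the difference between the two changes by 0.5 kcal/mol, from -3.2 kcal/mol to -3.7 kcal/mol.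

In this class, where 177 pairs of 120 reactions are counted, a reaction energy shifts by 0.6 kcal/mol in the median, a difference by 0.3 kcal/mol (sizes only); eight in ten differences change by 0.7 kcal/mol at most; ranking is possible in the gas phase for 114 pairs: in the conductor-like model of acetonitrile the ranking comes out the same in 107, opposite in none, too close to call in 7; this pair was itself counted for the class.

For a pair of the class that was not counted, take the difference as it stands in the gas phase and use that value in the conductor-like model of acetonitrile: eight pairs out of ten stay within 0.7 kcal/mol; the ranking is kept in 107 of 114 ranked pairs; for a single reaction energy the median shift is 0.6 kcal/mol: at least twice a difference's 0.3 kcal/mol; the accuracy of the continuum model is not what these counts test.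

In this pair the difference changes by 0.5 kcal/mol, within the rule's 0.7 kcal/mol; the isobutyl member stays the lower member, in the gas phase and in the conductor-like model of acetonitrile.

How often such an estimate holds was counted on some computed cases of the class; for further cases it may hold less often.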